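What could the forecaster see, and what not? It had the structures, the list of changing bonds and the question asked. It had no number from any calculation. I put myself in the same seat and read the reaction, `C[CH:9]([C:2]#N)[CH:5](N)[C:1](=O)O>>C/[CH:9]=[CH:5]\N.N#[C:2][C:1](=O)O`.

The reactant is `C[CH:9]([C:2]#N)[CH:5](N)[C:1](=O)O`. C9 bears a methyl group and the cyano carbon C2. C5 bears the amino group and the carboxyl carbon C1. C9 and C5 are bonded to each other. On the product side I find two molecules, `C/[CH:9]=[CH:5]\N` and `N#[C:2][C:1](=O)O`. I compare the two sides bond by bond. C5-C1 breaks. C9-C2 breaks. C1-C2 forms. C5-C9 rises to a double bond. The reacting atoms are C9, C5, C1 and C2, and they make a ring of four atoms at the transition state.

Now the forecast. The forecaster reasoned that a four-membered arrangement should suffer from poor orbital overlap. It thought that stretching two sigma bonds at once should be costly. The forecaster argued that the amino group could feed its lone pair toward C5 as the carboxyl group leaves. It reasoned that the cyano carbon could carry negative charge, and that the carboxyl carbon would accept it as an electrophile. The forecaster concluded that this polar help should bring the barrier below that of an unassisted alkyl shift, though it expected the barrier to stay high. The forecaster pictured the new C1-C2 bond as still long at the saddle point. It guessed the breaking C9-C2 bond to be somewhat longer than that. From these two distances the forecaster judged that the transition state would be central.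

That is all the structures gave it. I turn to the calculation.

Bond orders (Wiberg, IAO basis) and IAO charges are ours, at B3LYP-D3(BJ)/def2-SVP on the geometries of the RGD1 data set. The saddle point and the energies are that set's own: electronic energies at B3LYP-D3/TZVP in the gas phase, each side as the set optimised it, each molecule on its own. The set assigned the saddle point to this reaction with a trained classifier, and it reports no path followed from it at a DFT level.

I take the geometry of the four-atom ring before anything else. For the new bond, the optimised saddle point has C1-C2 measuring 2.30 Å at the transition state. On that distance: the forecast of 2.05 Å for C1-C2 is 0.25 Å shorter than the calculated value. Next I look at the bond to the cyano carbon on the other side of the ring, and I find C9-C2 measuring 2.40 Å. The forecast of 2.15 Å for C9-C2 is 0.25 Å shorter than the calculated value. The third bond of the ring belongs to the carboxyl carbon. Set against the cyano side, C5-C1 at the transition state, 1.99 Å, is shorter than C9-C2, 2.40 Å.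

Lengths are one thing, bond orders another. I ask how far each bond has come. On the new bond, C1-C2 stands at 22% of its change in bond order at the transition state. On the two bonds that break, C5-C1 stands at 58% of its change in bond order, and C9-C2 stands at 83% of its change in bond order. The bond between the two skeleton carbons shows a C5-C9 bond order of 1.36. Over the ring as a whole, the three forming and breaking bonds have made 54% of their change in bond order on average. As to where the saddle point sits between the two sides: the blind forecast that the transition state would be central holds: the saddle point is central.

The energies come now. I begin with the two sides themselves, and the calculation gives a 30.3 kcal/mol reaction energy. For the way back, the climb comes out as a 65.3 kcal/mol reverse barrier above the separate products. The forward direction is the one that was asked about, and the data set has a barrier of 95.7 kcal/mol above the reactant. On this height, the blind forecast of 55.0 kcal/mol for the barrier lies 40.7 kcal/mol under the calculated value.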